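`F[C:1]([CH:6]=[CH2:3])=[CH2:9].O=C1C=CC(=O)[CH:8]=[C:2]1Cl`

We change one thing on the board, the group on C1, and leave everything else alone. In the fluoro member the diene is `[CH2:3]=[CH:6][C:1](=[CH2:9])F`, in the trifluoromethyl member it is `C=CC(=C)C(F)(F)F`, and the partner in both is `O=C1C=CC(=O)[C:2](Cl)=[CH:8]1`, with chlorine on C2.

Where does the change sit relative to the reacting atoms? Let us read the diene along its chain: C9, C1, C6, C3. Two bonds form, C3-C2 and C9-C8. C6-C1 rises to a double bond, while C3-C6, C1-C9 and C2-C8 each drop to a single bond. C1 takes part in neither new bond, but its bonds to C9 and C6 both change, and the group stands on that very atom. C9, one end of the diene, is joined directly to C1. C3, the other end, is joined to C6, and C6 to C1.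

That leaves us with some open questions. What does the swap do to the barrier? How far has each new bond come at the saddle point? What charge sits on the atoms at the two ends of the reacting pairs? And where does each reaction end?

Before any energy goes on the board: what follows is electronic energy at ωB97M-V/def2-TZVP on geometries from B3LYP-D3(BJ)/def2-SVP in the gas phase wherever nothing else is named, with each barrier counted from the separated molecules. Now the barrier. In the calculation, going from the fluoro member to the trifluoromethyl member lowers the barrier in electronic energy above the separated molecules at ωB97M-V/def2-TZVP//B3LYP-D3(BJ)/def2-SVP in the gas phase by 1.6 kcal/mol, from 15.9 kcal/mol to 14.3 kcal/mol. Beside that pair we can write a second one: the barrier in electronic energy above the separated molecules at B3LYP-D3(BJ)/def2-SVP in the gas phase for the trifluoromethyl member, 6.8 kcal/mol, is lower than that for the fluoro member, 9.0 kcal/mol.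

Next we look inside the two saddle points, and for that we need a convention: the charges are IAO charges and the bond orders are of Wiberg's kind, in the IAO basis, at B3LYP-D3(BJ)/def2-SVP. Where on the path do they stand? As for their place, the transition state is early in both members.

The group stands on C1, and C1 is joined to C9. The bond to ask about is C9-C8, and then C3-C2. Setting the two side by side in the fluoro member, at the transition state of the fluoro member, C3-C2 is less advanced than C9-C8. Across the pair, the two members are about the same in the share of its change in bond order that C3-C2 has made, the share of its change in bond order that C9-C8 has made, the charge on C3 and the charge on C8, all at the transition state.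

Where does the step end? The fluoro member closes to `O=C1C=CC(=O)[C@]2(Cl)CC=C(F)C[C@H]12` and the trifluoromethyl member to `O=C1C=CC(=O)[C@]2(Cl)CC=C(C(F)(F)F)C[C@H]12`, each with a new ring of six carbons. On the computed surface, the reaction energy in electronic energy between the separate, relaxed molecules of the two sides at ωB97M-V/def2-TZVP//B3LYP-D3(BJ)/def2-SVP in the gas phase for the trifluoromethyl member, -48.2 kcal/mol, is lower than that for the fluoro member, -45.1 kcal/mol.

Back at the saddle points, we still have two reacting atoms to look at. At C2, the carbon that carries chlorine, the charge on C2 at the transition state of the fluoro member, -0.08 e, is more negative than that at the transition state of the trifluoromethyl member, -0.05 e. At C9, the carbon joined to the group's own atom, the charge on C9 at the transition state of the fluoro member, -0.27 e, is more negative than that at the transition state of the trifluoromethyl member, -0.22 e.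

Does the barrier go with the charge on C9 in this pair?

In this pair the lower barrier in electronic energy above the separated molecules at ωB97M-V/def2-TZVP//B3LYP-D3(BJ)/def2-SVP in the gas phase goes with the less negative charge on C9 at the transition state.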